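The ring of atoms in which the bonds change belongs to this reaction: `C[S:5][O:9][C@@H:6](Cc1ccccc1)[C:3]#[CH:1]>>C[S@@:5]([CH:1]=[C:3]=[CH:6]Cc1ccccc1)=[O:9]`. At the saddle point the reacting atoms C1, C3, C6, O9 and S5 form a ring. What does the drawing itself demand? S5 carries a methyl group and is bonded to O9. O9 is bonded to C6, which also holds the benzyl group and the alkyne with C1 at its terminal carbon. Between the two sides, C1-S5 forms and C6-O9 breaks. C1-C3 goes from a triple to a double bond as drawn. C3-C6 rises to a double bond, and O9-S5 rises to a double bond. As drawn, from left to right, this step is a [2,3]-sigmatropic rearrangement of a propargylic sulfenate to an allenyl sulfoxide.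

A drawing carries no energy, so a sceptic asks what any number rests on. The saddle point and the minima on both sides were optimised at B3LYP-D3(BJ)/def2-SVP, and every other level here is a single point on those geometries. How high is the saddle point, where does the product stand, and how far do these numbers differ from level to level? Unless something else is named, barriers are counted from the reactant at its lowest located minimum and given in electronic energy, in the gas phase, at B3LYP-D3(BJ)/def2-SVP. The step carries a barrier of 20.5 kcal/mol above the reactant at its lowest located minimum, in electronic energy at B3LYP-D3(BJ)/def2-SVP in the gas phase. For the two ends of the path the calculation finds a reaction energy of 4.1 kcal/mol between the reactant and the product, each at its lowest located minimum, in electronic energy at B3LYP-D3(BJ)/def2-SVP in the gas phase.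

What stands at B3LYP-D3(BJ)/6-31G(d), where the basis set is exchanged? On the same geometries the step shows a barrier of 19.7 kcal/mol above the reactant at its lowest located minimum, in electronic energy at B3LYP-D3(BJ)/6-31G(d)//B3LYP-D3(BJ)/def2-SVP in the gas phase. The two ends come to a reaction energy of 1.4 kcal/mol between the reactant and the product, each at its lowest located minimum, in electronic energy at B3LYP-D3(BJ)/6-31G(d)//B3LYP-D3(BJ)/def2-SVP in the gas phase. From B3LYP-D3(BJ)/def2-SVP to B3LYP-D3(BJ)/6-31G(d)//B3LYP-D3(BJ)/def2-SVP the barrier, counted from the reactant at its lowest located minimum, moves by 0.8 kcal/mol: the two values count as about the same; both barriers are in electronic energy in the gas phase.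

Now another functional on that basis set: what does M06-2X/6-31G(d) give? Here the step has a barrier of 28.3 kcal/mol above the reactant at its lowest located minimum, in electronic energy at M06-2X/6-31G(d)//B3LYP-D3(BJ)/def2-SVP in the gas phase. Its ends show a reaction energy of 8.8 kcal/mol between the reactant and the product, each at its lowest located minimum, in electronic energy at M06-2X/6-31G(d)//B3LYP-D3(BJ)/def2-SVP in the gas phase. From B3LYP-D3(BJ)/def2-SVP to M06-2X/6-31G(d)//B3LYP-D3(BJ)/def2-SVP the barrier, counted from the reactant at its lowest located minimum, rises by 7.8 kcal/mol; both barriers are in electronic energy in the gas phase.

And with this functional kept and the basis set exchanged once again, what remains to be asked of M06-2X/def2-TZVP? On those geometries the step has a barrier of 25.0 kcal/mol above the reactant at its lowest located minimum, in electronic energy at M06-2X/def2-TZVP//B3LYP-D3(BJ)/def2-SVP in the gas phase. For the ends there is a reaction energy of -0.5 kcal/mol between the reactant and the product, each at its lowest located minimum, in electronic energy at M06-2X/def2-TZVP//B3LYP-D3(BJ)/def2-SVP in the gas phase. From B3LYP-D3(BJ)/def2-SVP to M06-2X/def2-TZVP//B3LYP-D3(BJ)/def2-SVP the barrier, counted from the reactant at its lowest located minimum, rises by 4.5 kcal/mol; both barriers are in electronic energy in the gas phase.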